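`Cl[C:4]1=[CH:3][CH2:6][C:5](=[O:2])[CH2:8]1>>[O+:2]#[C-:5].Cl[C:4]([CH:3]=[CH2:6])=[CH2:8]`

`CC(C)C[C:4]1=[CH:3][CH2:6][C:5](=[O:2])[CH2:8]1>>CC(C)C[C:4]([CH:3]=[CH2:6])=[CH2:8].[C-:5]#[O+:2]`

Each of the two reactions drawn here, read from left to right, is a cheletropic loss of carbon monoxide from a cyclic ketone to a diene.

The single change between the two structures is the group on C4: the chloro member has a chlorine atom there, the isobutyl member a branched four-carbon chain joined through its methylene end. Everything else is the same in both. Each starting molecule is a five-membered ring ketone, with the ring atoms running C5, C6, C3, C4, C8 and back to C5. C5 is the carbonyl carbon, double-bonded to O2, and it sits between the two methylene carbons C6 and C8. C3 and C4 share the ring's carbon-carbon double bond. In both reactions two bonds break, C6-C5 and C8-C5, and no new link between atoms forms. C6-C3 rises to a double bond, C4-C8 rises to a double bond, C5-O2 rises to a triple bond, and C3-C4 drops to a single bond. The changed group stands on neither broken bond: C4 is directly joined to C8, one end of C8-C5, and lies two bonds from C5. The products are carbon monoxide, made of C5 and O2, and an open-chain diene with C8, C4, C3 and C6 in a row, the chloro or isobutyl group still on C4.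

Each structure is optimised at B3LYP-D3(BJ)/def2-SVP, and the harmonic frequencies are computed on it at the same level; the two barriers have one kind of zero: the reactant at its lowest located minimum; all barriers here come from one level, B3LYP-D3(BJ)/def2-SVP, in the gas phase; no lower barrier is named where the two lie within 1.0 kcal/mol; the zero-point-corrected energy is the electronic energy plus the zero-point energy of the harmonic vibrations. The chloro member comes to a barrier of 53.4 kcal/mol in electronic energy, the isobutyl member to one of 54.4 kcal/mol: the two lie 1.0 kcal/mol apart, too close to call. The barriers in the zero-point-corrected energy are 50.9 kcal/mol for the chloro member and 52.0 kcal/mol for the isobutyl member, a gap of 1.1 kcal/mol with the chloro member as the lower. The chloro member's barrier moves by -2.5 kcal/mol from electronic energy to the zero-point-corrected energy, the isobutyl member's by -2.4 kcal/mol; taken as the isobutyl member's barrier less the chloro member's, the gap is +1.0 kcal/mol in electronic energy and +1.1 kcal/mol in the zero-point-corrected energy, a move of 0.1 kcal/mol. Among 320 counted pairs that 264 reactions of the class form, a gap moves by 0.1 kcal/mol in the median where a barrier moves by 2.6 kcal/mol (sizes alone), and by 0.2 kcal/mol or less in eight pairs of ten; of the 131 pairs whose gap is called in electronic energy, the order is kept in the zero-point-corrected energy by 125, turned round by none and too close to call for 6; this pair is one of those counted. As for a further pair of this class, the estimate of the gap in the zero-point-corrected energy is the gap in electronic energy, to within 0.2 kcal/mol in eight cases of ten; a single barrier is another matter: its median move, 2.6 kcal/mol, is at least twice the gap's, 0.1 kcal/mol; what is counted is how the change of the kind of energy carries through a pair, not the error of the harmonic treatment. The gap of this pair moves by 0.1 kcal/mol, which lies within the 0.2 kcal/mol of eight in ten; too close to call in electronic energy, the pair's order is called in the zero-point-corrected energy: the chloro member has the lower barrier.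

How often such an estimate holds was counted on some computed cases of the class; for further cases it may hold less often.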